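The formyl member: `O=C[C:8]1=[C:2](C(F)(F)F)[C@@H:3]2CC[C@H:6]1[C:5]2=[O:4]>>O=C[C:8]1=[CH:6]CC[CH:3]=[C:2]1C(F)(F)F.[C-:5]#[O+:4]`. The acetoxymethyl member: `CC(=O)OC[C:8]1=[C:2](C(F)(F)F)[C@H:3]2CC[C@@H:6]1[C:5]2=[O:4]>>CC(=O)OC[C:8]1=[CH:6]CC[CH:3]=[C:2]1C(F)(F)F.[C-:5]#[O+:4]`. Each of the two reactions drawn here, read from left to right, is a cheletropic loss of carbon monoxide from a cyclic ketone to a diene.

The single change between the two structures is the group on C8: the formyl member carries a formyl group there, and the acetoxymethyl member carries an acetoxymethyl group, a methylene bonded to the oxygen of an acetate ester. Everything else in the drawn skeleton is common to the two. Each reactant is a bridged bicyclic ketone with seven carbon atoms in its framework. The bridgehead carbons C3 and C6 are linked in three ways: through the ketone carbon C5, which bears O4; through the two ring methylene groups; and through C2 and C8, which are joined by a double bond. C2 carries a trifluoromethyl group, and C8 is bonded to C6.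

In both reactions two bonds break, C3-C5 and C6-C5, and C5 leaves with O4 as carbon monoxide. No two atoms that stand apart in the reactant become bonded. In the ring that remains, C3-C2 rises to a double bond, C8-C6 rises to a double bond, and C2-C8 drops to a single bond; in the departing carbon monoxide, C5-O4 rises to a triple bond. The varied group therefore sits on an atom next to C6, one of the two carbons that give up a bond to C5, and it stays on C8 throughout. Each reaction gives carbon monoxide and a six-membered cyclic diene, with the trifluoromethyl group on C2 and the varied group on C8.

Both kinds of energy rest on the geometries computed at B3LYP-D3(BJ)/def2-SVP, and the harmonic frequencies are computed there too; the barriers are given at B3LYP-D3(BJ)/def2-SVP, in the gas phase, all of them; either member's barrier starts from the reactant at its lowest located minimum; no lower barrier is named where the two lie within 1.0 kcal/mol; the free energies are for 298.15 K, each molecule taken as an ideal gas at 1 atm. In electronic energy the barrier is 32.6 kcal/mol for the formyl member and 34.8 kcal/mol for the acetoxymethyl member; between the two lies a gap of 2.2 kcal/mol, the formyl member being the lower. In free energy the calculation gives 29.4 kcal/mol for the formyl member and 31.2 kcal/mol for the acetoxymethyl member: the two lie 1.8 kcal/mol apart, and the formyl member has the lower barrier. Going from electronic energy to free energy, the barrier of the formyl member moves by -3.2 kcal/mol, that of the acetoxymethyl member by -3.6 kcal/mol; with its sign, as the acetoxymethyl member's barrier less the formyl member's, the gap reads +2.2 kcal/mol and then +1.8 kcal/mol: a move of 0.4 kcal/mol. With 320 pairs of 264 reactions of this class counted, the sizes of the moves have these medians: 3.0 kcal/mol for a barrier, 0.3 kcal/mol for a gap; for eight of ten gaps the move is 0.8 kcal/mol or less; among the 131 pairs with a called gap in electronic energy the order is the same in free energy for 111, the other way round for none and too close to call for 20; the count takes in this pair too. When a further pair of the class is taken up, what the gap is in electronic energy serves as the estimate in free energy, and eight of ten stay within 0.8 kcal/mol of that; against a gap's 0.3 kcal/mol, a barrier's own median move is 3.0 kcal/mol: twice as much or more; these numbers leave aside how near the harmonic treatment comes to the truth. Worked on this pair: a move of 0.4 kcal/mol, within the allowance of 0.8 kcal/mol; the formyl member has the lower barrier in electronic energy and in free energy alike: the order holds.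

How often such an estimate holds was counted on some computed cases of the class; for further cases it may hold less often.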